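Here is your step: `[Rh+2:6]<-1<-2<-3<-4([O:5]C(C(C)(C)C)=[O:1])(<-[cH]5[cH-]1[cH]4[cH]3[cH]25)<-[n:4]1c(-n2c(cc(n2)C)C)nc(NC(C)=O)cc1-c1[cH:3]c(cc(C)c1)C>>[Rh+2:6]<-1<-2<-3<-45(<-[O:5]=C(C(C)(C)C)[OH:1])(<-[n:4]6c(-n7nc(C)cc7C)nc(cc6-c6cc(cc([c:3]56)C)C)NC(C)=O)<-[cH]5[cH-]4[cH]3[cH]1[cH]25` Start at the far end, at the aryl ring with its two methyl groups. Walk around it and you reach C3, which carries H3 and has a methyl-bearing carbon beside it. The ring carbon on its other side leads to a pyrimidine ring, which holds an acetamide group and a dimethylpyrazole ring, and whose N4 lends its electrons to Rh6. What else sits on the metal? At the start Rh6 carries cyclopentadienyl and pivalate. At the start C3 is within reach of Rh6, a contact that is not drawn. What happens to these atoms? The step is a carbon-hydrogen cleavage at rhodium in which a bound carboxylate takes the hydrogen. By the drawing, Rh6-C3 and H3-O1 form, and C3-H3 breaks. The source of coordinates and energies is OrbMol v2 (a neural network potential). The start is the form with one arm of the carboxylate free, and the cost of getting there from the chelate is left out.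

A forecaster had the structures, the kind of step and a remark on the starting form, and no number. The forecaster took the cationic metal for a good electrophile and the free oxygen O1 for a fairly strong internal base, and reasoned that the existing contact had already paid much of the cost of turning the aryl ring. The bare cyclopentadienyl ring seemed to leave room and keep the metal acidic. Against this stood the methyl beside C3 and the mistaken idea that the pyrimidine substituents resisted coplanarity of the two rings (in fact neither the acetamide nor the pyrazole sits next to the bond to the aryl ring), and the forecaster settled on a moderate barrier. The saddle point was pictured as a concerted, fairly synchronous proton shift, with the metal-carbon bond almost finished and H3 roughly midway to O1. At the end, a strong metal-aryl bond and a five-membered chelate were weighed against the weaker neutral acid and the strained metallacycle, and these seemed almost to cancel, leaving the step slightly uphill.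

What did the calculation find? OrbMol v2 approximates ωB97M-V/def2-TZVPD; a small network trained at this level on like steps corrected the electronic energies. The complex holds one positive charge overall, with no counterion. The zero is the starting form, with gas-phase electronic energy. You pay a climb of 8.8 kcal/mol to the saddle point. A single initial conformer lies behind the barrier. The guess of 13.0 kcal/mol for the barrier ended up 4.2 kcal/mol too high. The electronic energies contain no zero-point energy, and a hydrogen moves in this step.

What lies past the top? The second minimum sits 7.6 kcal/mol below the first. From there you face a return barrier of 16.4 kcal/mol. The guess of 2.0 kcal/mol for the end minus the start proved 9.6 kcal/mol too high.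

What do the bonds do? At the start Rh6-C3 is 2.43 Å, at the saddle point 2.17 Å, at the end 2.02 Å. For Rh6-C3 at the saddle the forecast came to 2.20 Å, 0.03 Å too long. C3-H3 runs from 1.09 Å at the start to 1.30 Å in the transition state. For C3-H3 in the transition state the forecast stood at 1.35 Å, 0.05 Å too long. H3-O1 is 1.35 Å at the saddle and 0.98 Å at the end. The angle C3-H3-O1 is 172° at the transition state. Rh6-O5 is 2.03 Å at the start, 2.07 Å at the saddle point and 2.13 Å at the end. At the saddle point the angle N4-Rh6-C3 is 77°, at the end 79°.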